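Which bonds have to be made and broken, atom label by atom label, when you read `CN(C)C(=O)[C@:6]12[CH:7]=[CH:8][C@H:2]([CH2:11][CH2:3]1)[C:4](C#N)=[C:10]2C#N>>CN(C)C(=O)[c:6]1[cH:7][cH:8][cH:2][c:4](C#N)[c:10]1C#N.[CH2:11]=[CH2:3]`? The step drawn here, read from left to right, is a retro-Diels-Alder loss of an alkene from a bicyclooctadiene to an arene. Two bonds break: C6-C3 and C2-C11. Is any bond made between atoms that were unbonded on the left? None is; what you have to make are changes in bond order between atoms already joined.

Now look at the left side. You have one molecule with two bridgehead carbons, C6 and C2, joined by three bridges. What are those bridges? One runs through C7 and C8, drawn with a double bond between them. A second runs through C4 and C10, also drawn with a double bond, and each of these two carbons carries a cyano group. The third consists of two methylene carbons, C11 and C3, joined by a single bond. And the bridgeheads? C6 carries the dimethylamide group and is bonded to C7, C10 and C3; C2 carries a hydrogen and is bonded to C8, C4 and C11.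

What do you find on the right? Two molecules. One is ethene, made of C11 and C3, and there C11-C3 rises to a double bond. The other is the arene, a six-membered ring of C6, C7, C8, C2, C4 and C10. Its bonds C6-C7, C6-C10, C8-C2 and C2-C4, all single on the left, are now ring bonds of the arene, and each gains double-bond character. Going round that ring, you meet the dimethylamide group on C6, cyano groups on C10 and C4, and hydrogens on C2, C8 and C7.

The comparison is of electronic energies in the gas phase; only the level of the energy changes: the geometries are those of B3LYP-D3(BJ)/def2-SVP; a reaction energy is the difference between the separate, relaxed molecules of the two sides. For this step the calculation gives a reaction energy of 2.5 kcal/mol at B3LYP-D3(BJ)/def2-SVP and of -4.6 kcal/mol at B3LYP-D3(BJ)/def2-TZVP: the reaction energy shifts by -7.1 kcal/mol; the reaction energy's sign turns between the two levels. In this class, with 149 steps counted, the median shift is -6.1 kcal/mol, with eight of ten between -6.6 kcal/mol and -5.8 kcal/mol; this step is among those counted and lies under that span. On a further step of the class, the class's rule gives its reaction energy at B3LYP-D3(BJ)/def2-TZVP as the one at B3LYP-D3(BJ)/def2-SVP less 6.1 kcal/mol, give or take 0.5 kcal/mol (how far the span above reaches from its median); that margin is on the change of level alone. On this step: 2.5 kcal/mol less 6.1 kcal/mol gives -3.6 kcal/mol, against -4.6 kcal/mol at B3LYP-D3(BJ)/def2-TZVP, a gap of 1.0 kcal/mol, outside the margin. This step's reaction energy is better taken from ωB97M-V/def2-TZVP, which on the same geometries gives +5.7 kcal/mol. In electronic energy the step is therefore uphill, not downhill.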